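`C/[N:7]=[CH:1]/[C:2]([N+](=O)[O-])=[CH:3]\[O:5][C:4](C)=O>>C[N:7](/[CH:1]=[C:2](/[N+](=O)[O-])[CH:3]=[O:5])[C:4](C)=O`

`C/[N:7]=[CH:1]/[C:2](F)=[CH:3]\[O:5][C:4](C)=O>>C[N:7](/[CH:1]=[C:2](/F)[CH:3]=[O:5])[C:4](C)=O`

Taken from left to right as drawn, each of the two reactions is a 1,5-shift of an acyl group from oxygen to nitrogen.

The one change between the two structures is the group on C2: a nitro group in the nitro member, a fluorine atom in the fluoro member. The left-hand side of each reaction is a single open-chain molecule. In it, N7 carries a methyl group and is double-bonded to C1, C1 is joined to C2, C2 is double-bonded to C3, and C3 carries O5, the ester oxygen of an acetyl group whose carbonyl carbon is C4. The right-hand side is also a single molecule, with an amide at N7, which bears the acetyl group, and an aldehyde at C3. In both reactions, N7-C4 is the new bond and O5-C4 is lost. N7-C1 drops to a single bond, C1-C2 rises to a double bond, C2-C3 drops to a single bond, and C3-O5 rises to a double bond. The changed group stands on C2 on both sides. C2 is itself an atom whose bonds change, through C1-C2 and C2-C3. The atoms of the bond formed and the bond lost, N7, O5 and C4, lie further off.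

Only the medium changes; the reaction energies stay electronic and at B3LYP-D3(BJ)/def2-SVP; the same structures, those optimised in the gas phase, are used in both media; a difference of 1.0 kcal/mol or less is too close to call; above that, the lower reaction energy is the more negative or less positive one; either member's reaction energy is a difference between the reactant and the product, each at its lowest located minimum: right-hand side less left-hand side.

Taken in the gas phase, the reaction energy is -14.1 kcal/mol in the nitro member's case and -9.4 kcal/mol in the fluoro member's, so that the nitro member lies 4.7 kcal/mol lower.

The nitro member has a reaction energy of -16.8 kcal/mol in a conductor-like polarizable continuum model of acetonitrile, the fluoro member one of -10.0 kcal/mol: a difference of 6.8 kcal/mol, and the nitro member lies lower.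

Subtracting the nitro member's reaction energy from the fluoro member's gives the energy of a formal exchange: the fluoro member's reaction forwards, the nitro member's backwards.

Putting the conductor-like model of acetonitrile in place of the gas phase shifts the nitro member's reaction energy by -2.7 kcal/mol and the fluoro member's by -0.6 kcal/mol; the difference between the two changes by 2.1 kcal/mol, from +4.7 kcal/mol to +6.8 kcal/mol.

In this class, where 169 pairs of 148 reactions are counted, by size, reaction energies shift by 2.0 kcal/mol in the median and differences change by 1.1 kcal/mol; eight in ten differences change by no more than 2.2 kcal/mol; 108 pairs can be ranked in the gas phase, and in the conductor-like model of acetonitrile the ranking is unchanged in 82, reversed in 2 and lost, as too close, in 24; this pair is one of the pairs counted for the class.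

For one more pair from the class, the difference in the gas phase serves as the estimate in the conductor-like model of acetonitrile, to within 2.2 kcal/mol eight times out of ten; of the 108 ranked pairs the ranking survives in 82; for a single reaction energy the median shift is 2.0 kcal/mol: above a difference's 1.1 kcal/mol, yet under twice that; the 2.2 kcal/mol reflects how the differences scatter, not how accurate the continuum model is.

In this pair the difference changes by 2.1 kcal/mol, within the rule's 2.2 kcal/mol; and the nitro member keeps the lower reaction energy from the gas phase to the conductor-like model of acetonitrile.

How often such an estimate holds was counted on some computed cases of the class; for further cases it may hold less often.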